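What sits on the reacting atoms? In `C[C:9](=[C:6]=[O:8])/[C:3](O)=[CH:4]\C>>C[C:9]12[C:6](=[O:8])[C:3]1(O)[CH:4]2C` a hydroxyl group stands on C3, a methyl group on C9, and a methyl group and a hydrogen on C4, while C6 carries only O8 beyond its bond to C9.

Two carbon-carbon bonds form and two carbon-carbon double bonds become single bonds: this step and the other members of its class, steps that start from one molecule, taken from a public data set and computed anew, share this pattern of bonds. Of a structure only the changing bonds, and which of them have an atom in common, decide on membership; 9 non-hydrogen atoms is the largest member's size.

What is the reactant? The molecule `C/[CH:4]=[C:3](/O)[C:9](C)=[C:6]=[O:8]` is an open chain with a ketene group at one end: C4 is double-bonded to C3, C3 is single-bonded to C9, and C9 is double-bonded to C6, which is double-bonded in turn to O8.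

Which bonds change? Each new bond spans one atom of the chain. C3-C6 forms across C9, and C9-C4 forms across C3. C3-C4 drops to a single bond, and C9-C6 drops to a single bond.

What is new in the product `C[CH:4]1[C:9]2(C)[C:6](=[O:8])[C:3]12O`? It has two three-membered rings that share the bond C3-C9. C3 and C9 each now have both C4 and C6 as neighbours, and C6 is a ring carbonyl carbon.

The two barriers told here count from the minimum at the reactant end of the path; in this class one molecule passes through the saddle point; all at B3LYP-D3(BJ)/def2-SVP in the gas phase, the geometries and harmonic frequencies too. Vibrations keep half a quantum each even at absolute zero: the zero-point energy; its change on the way to the saddle point goes into the barrier. With zero-point energy the barrier of this step reads 54.8 kcal/mol, in electronic energy 56.8 kcal/mol: they differ by the correction, -2.0 kcal/mol. Among 45 steps of this class the correction runs from -2.5 kcal/mol to -0.2 kcal/mol in four cases of five, with -1.7 kcal/mol as its median; the step told here lies inside that range. With only the electronic barrier of a further step in hand: take off 1.7 kcal/mol, keep 1.5 kcal/mol as margin; at least four of five counted steps lay inside. What the median correction gives here, 55.1 kcal/mol, misses the computed 54.8 kcal/mol by 0.3 kcal/mol: inside the margin.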